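Across `FC(F)(F)c1cccc([C@@H:6]2[N:1]=[C:9](C(F)(F)F)[CH2:3]2)c1>>FC(F)(F)c1cccc(/[CH:6]=[N:1]\[C:9](C(F)(F)F)=[CH2:3])c1`, the one bond that has to be broken is C3-C6, and no bond has to be made between atoms that start apart. The reactant is a four-membered ring of one nitrogen and three carbon atoms, with a carbon-nitrogen double bond inside the ring. Going round it, N1 carries the double bond to C9, C9 is joined to C3, C3 to C6, and C6 to N1. C9 bears a trifluoromethyl group and no hydrogen. C3 is a methylene group, with two hydrogens and no other substituent. C6 is a stereocentre: it bears one hydrogen and a phenyl ring, and that ring carries a second trifluoromethyl group at its meta position. N1 bears nothing beyond its two ring neighbours. C3-C6 breaks and the ring opens; in the same step N1-C6 rises to a double bond, C3-C9 rises to a double bond, and C9-N1 drops to a single bond. The product is an open-chain diene with the C9-N1 single bond as the link between its two double bonds: C6 is now a doubly bonded carbon bearing one hydrogen and the aryl ring, and C3 is a terminal methylene end.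

We have computed 40 reactions of this reaction's class ourselves and counted them into a card (the numbers of one class's reactions, counted together); as drawn, each of them is a four-electron ring opening of a 1-azetine; these reactions all start from a 1-azetine with a trifluoromethyl group at position 2 and a group at position 4; the card takes, of each reaction, the path that forms the new carbon-nitrogen double bond in the (Z) form. Measured from the minimum at the reactant end of the path, every barrier here is an electronic energy at ωB97M-V/def2-TZVP//B3LYP-D3(BJ)/def2-SVP in the gas phase. With 39.2 kcal/mol as their median, eight of ten of the card's barriers fall between 36.0 kcal/mol and 41.2 kcal/mol. Estimating each member by the median of all the others gives a mean absolute error of 1.6 kcal/mol, and 72% of the members come out within two kcal/mol. Left out in its turn, this reaction is given 39.2 kcal/mol. This reaction's barrier from the calculation itself is 39.3 kcal/mol. Among the card's barriers this one lies inside the span that holds eight of ten. By 0.1 kcal/mol the estimate is too low: a miss smaller than the card's mean error, 1.6 kcal/mol. At the saddle point, eight of ten of the card's reactions show C3-C6 at 2.13 Å to 2.16 Å; estimate 2.15 Å, calculation 2.15 Å.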